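Note to self, for calibrating later. The forecaster saw the drawn structures and the bonds that change, and it saw no number from the calculation.

The step as drawn: `N1(C[C@@H](C2(C1)CN(C2)c1cc(F)cc(c1)F)CNc1ccc(F)cc1)C(Cc1cc([c:7]([cH:6][cH:1]1)O)C#N)=O.F[C:8](F)F>>c1(F)ccc(NC[C@@H]2C3(CN(C(=O)CC4=CC(=[C:7](O)[C@H:6]([C:8](F)(F)F)[CH:1]4)C#N)C2)CN(c2cc(F)cc(c2)F)C3)cc1`.

In kind, the step is an addition of a small carbon radical to a carbon of a six-membered aromatic ring.

Reading the labels: C1 and C6 are neighbouring ring carbons, each carrying a hydrogen. C7, the other neighbour of C6, bears the hydroxyl group, and the next ring carbon bears the cyano group. On the other side, C1 is joined to the ring carbon that bears the side chain with the amide. C8 is the carbon of the trifluoromethyl radical. One bond forms, C6-C8, and C1-C6 and C6-C7 each drop to a single bond. In the product C6 carries a hydrogen and the trifluoromethyl group.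

The forecaster reasoned that the hydroxyl group should raise the electron density at C6 and favour attack by an electron-poor radical. It thought the cyano group would slightly oppose that polar match, and it judged the alkyl substituent a small donor. The remote amide and spirocyclic parts should hardly matter. The forecaster pictured the trifluoromethyl radical as reactive and electrophilic, and it expected an early transition state. The forecaster reasoned that the free energy barrier would come mainly from the loss of translational and rotational entropy when two species become one, and it expected the electronic part to count for less. An early transition state should keep the forming C6-C8 bond long.

Now the calculation's side. For the energies: numbers mean gas-phase free energy (Grimme's treatment of low modes, 1 atm and 298 K), counted from the separate molecules.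

Structures and energies come from OrbMol v2, which is a neural network potential.

For the attack at C6, the computation shows a 14.8 kcal/mol barrier. The blind guess of 11.0 kcal/mol for the barrier lies 3.8 kcal/mol under the calculated value. The step as a whole has a reaction energy of -10.8 kcal/mol, between the separate, relaxed molecules of the two sides. The path was followed from a single starting conformer.

On to the geometry around C6. The ring shows C1-C6 measuring 1.39 Å in the path's first minimum and a C6-C7 distance of 1.39 Å at the start of the path. Opposite those stand a C1-C6 distance of 1.50 Å at the product end of the path, a C6-C7 distance of 1.50 Å at the end of the path and a C6-C8 distance of 1.53 Å at the end of the path. Between those pictures lie a C1-C6 distance of 1.41 Å in the transition structure, a C6-C7 distance of 1.41 Å at the saddle and a C6-C8 distance of 2.21 Å at the saddle point. The forecast of 2.35 Å for C6-C8 is 0.14 Å longer than the calculated value. The potential imitates ωB97M-V with def2-TZVPD. To match DFT on like steps, the energy of the separated reactants was raised by four tenths of a kcal/mol.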